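Start with what hangs on the ring in `[H]/N=[C:8]1\[CH:2]=[CH:1][CH:3]1O`. It is a four-membered ring of carbon atoms, with C8, C2, C1 and C3 in that order around it. C8 carries no hydrogen; outside the ring it holds an imine group, a carbon-nitrogen double bond with one hydrogen on the nitrogen. C3, next to C8 in the ring, is a saturated carbon with a hydroxyl group and one hydrogen. The imine carbon and the alcohol carbon are therefore neighbours, joined by the single bond C3-C8. C2 and C1 carry one hydrogen each and share the carbon-carbon double bond of the ring; C2 is attached to C8, and C1 to C3. The molecule has no formal charge on any atom.

The step leads to the open chain `N=[C:8]=[CH:2]/[CH:1]=[CH:3]/O`. What is called its class here: steps of two public data sets, computed anew, whose bonds form, break and change in order between the same elements and in the same pattern as this one's.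

Reactant and product are isomers: no atom is added or lost, and each hydrogen stays on the atom that held it. C3-C8 breaks, and with it the four-membered ring opens. C1-C2, the double bond of the ring, drops to a single bond. C3-C1 rises to a double bond, and C8-C2 rises to a double bond. C8 now stands at one end of the chain and bears two double bonds, one to the nitrogen and one to C2. C3 stands at the other end and bears the hydroxyl group and its hydrogen, with the hydroxyl group and C2 drawn trans across the new double bond.

Barriers from the minimum at the reactant end of the path, in electronic energy, in the gas phase, on geometries optimised at B3LYP-D3(BJ)/def2-SVP. +1.0 kcal/mol: by so much this step's barrier moves from M06-2X/def2-TZVP, 30.1 kcal/mol, to ωB97M-V/def2-TZVP, 31.1 kcal/mol. Among the 40 steps of its class computed alike the median move is +0.7 kcal/mol; between 0.0 kcal/mol and +1.0 kcal/mol lie eight of ten: this step lies at the upper edge of that span. A next step of this class computed alike: its barrier at M06-2X/def2-TZVP plus the class's median, give or take 0.7 kcal/mol, is what to expect at ωB97M-V/def2-TZVP: it held in eight of ten or more of these steps. For this step the sum is 30.8 kcal/mol and the barrier at ωB97M-V/def2-TZVP 31.1 kcal/mol: 0.3 kcal/mol apart, within the allowance; without the median added the miss is 1.0 kcal/mol; this step is itself among the 40 steps counted.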